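I look at the whole step first. `[Pd+:8]<-1<-2(<-[CH:3](C(=O)[O:4]C)=[CH2:2]1)([c:5]1sc(Cl)c3S(=O)(NC[NH:6]c31)=O)<-[P:1](c1ccccc1)(CC[P:7]2(c1ccccc1)c1ccccc1)c1ccccc1>>[Pd+:8]<-1<-2(<-[P:7](c3ccccc3)(c3ccccc3)CC[P:1]1(c1ccccc1)c1ccccc1)[C@H:3](C([O:4]C)=O)[CH2:2][c:5]21sc(Cl)c2S(NC[NH:6]c12)(=O)=O`

I begin at the chlorine on the thiophene ring. Its carbon is bonded to the ring sulfur. On the other side of that sulfur lies C5. A second ring is fused to the thiophene and carries a sulfonyl group and two nitrogens, with a methylene between them. One nitrogen carries H6 and sits on the thiophene carbon bonded to C5. From C5 I reach the metal, Pd8. Pd8 also holds the alkene C3-C2 side-on. C3 carries a methyl ester, and O4 is the ester oxygen bearing the methyl group.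

What happens here is an insertion of an alkene into a bond between cationic palladium and an aryl carbon. At the start Pd8 carries bis(diphenylphosphino)ethane. Both geometries and energies are those of OrbMol v2 (a neural network potential). The whole is a singly charged cation, computed without a counterion. This is a single step of the cycle, from a complex taken as already formed. At the start C5 stands across Pd8 from P7, at the end C3 from P1, and no rearranged form was calculated. In the drawing C5-C2 forms while Pd8-C2 breaks, C3-C2 drops from a double to a single bond, Pd8-C3 turns from a dative into a single bond and Pd8-C5 loosens.

Three questions stay open for me. How far apart are C5 and C2 in the transition structure? Does C5 stay on Pd8 after the step? How far does H6 sit from O4 along the way?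

I take the shape now, starting with the alkene. At the start the alkene already lies near the plane of the other ligands, and the cost of turning it from an upright form is not counted. C5-C2 moves from 2.72 Å before the step to 2.16 Å at the saddle point and to 1.54 Å after the step. At the saddle point C3-C2 reads 1.40 Å; it is 1.36 Å before the step and 1.52 Å after the step.

I turn to the metal. Pd8-C5 is 2.05 Å before the step and 2.07 Å in the transition state. Pd8-C2 reads 2.43 Å in the transition state, against 2.34 Å before the step and 2.67 Å after the step. Pd8-C3 moves from 2.20 Å at the saddle point to 2.09 Å after the step. C5 stays on Pd8 at the end in a looser hold, drawn as an arrow.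

The phosphorus atoms come next. At the saddle point Pd8-P7 stands at 2.32 Å; it is 2.34 Å before the step and 2.27 Å after the step. Pd8-P1 goes from 2.27 Å through 2.29 Å at the transition state to 2.35 Å.

I finish the shape with the ester and the ring nitrogen. The distance H6···O4 runs from 2.2 Å through 2.3 Å at the transition state to 1.9 Å.

Now I want the energies. OrbMol v2 was fitted to ωB97M-V/def2-TZVPD, and a small network trained at this level on similar steps corrected the electronic energies. Zero-point energy is left out of the electronic energies. Counting starts at the starting minimum, in gas-phase electronic energy, where nothing else is named. For the crossing I read a climb of 4.3 kcal/mol in electronic energy to the saddle point and a free energy barrier of 4.9 kcal/mol at 298 K and one atmosphere (low modes treated after Grimme). A single starting conformer stands behind the barrier. The second minimum sits 17.6 kcal/mol below the first in electronic energy. In free energy at 298 K the end lies at -14.8 kcal/mol against the start. The correction enters the electronic energy only, and the thermal terms are the potential's own.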